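In `C/[N:5]=[C:3](\C1CCC1)[C:4](C)=[N+:7]=[N-:8]>>C[n:5]1[c:3](C2CCC2)[c:4](C)[n:7][n:8]1`, one bond has to be made, N5-N8, and none has to be broken outright. The step drawn here, read from left to right, is a ring closure of an alpha-diazoimine to a 1,2,3-triazole. The left side is an open chain. N5 carries a methyl group and is double-bonded to C3. C3 carries a cyclobutyl group and is joined to C4 by a single bond. C4 carries a methyl group and is double-bonded to N7, and N7 is double-bonded to N8. N7 has a formal plus charge and N8 a formal minus charge. N8 is the end of the diazo group and carries no substituent, and N5 is the imine nitrogen. The right side is a neutral molecule built on a five-membered ring of three nitrogens and two carbons. Its ring atoms run N5, C3, C4, N7, N8, and the new bond N5-N8 closes the circle. Written with alternating single and double bonds, the ring shows the other changes. N5-C3 drops to a single bond. C3-C4 rises to a double bond, and C4-N7 drops to a single bond. The formal charges on N7 and N8 are gone on the product side. Reaction energies are differences between the reactant and the product, each at its lowest located minimum; the comparison is of electronic energies in the gas phase; one set of geometries, optimised at B3LYP-D3(BJ)/def2-SVP, serves both levels. This step's reaction energy reads -27.9 kcal/mol at B3LYP-D3(BJ)/def2-SVP and -26.0 kcal/mol at B3LYP-D3(BJ)/def2-TZVP, a shift of +1.9 kcal/mol. Over 92 counted steps of this class, the same change of level shifts the reaction energy by +2.3 kcal/mol in the median, by +1.9 kcal/mol to +2.8 kcal/mol in eight of ten; among those counted, this step lies at the lower end of that span. As to a further step of the class, the class's rule gives that step's reaction energy at B3LYP-D3(BJ)/def2-TZVP as the one at B3LYP-D3(BJ)/def2-SVP plus 2.3 kcal/mol; 0.5 kcal/mol is the margin, as far as that span reaches from the median; the margin is on the shift between the two levels alone, not on how accurate either level is. Worked on this step, -27.9 kcal/mol plus 2.3 kcal/mol makes -25.6 kcal/mol, against -26.0 kcal/mol at B3LYP-D3(BJ)/def2-TZVP, 0.4 kcal/mol away, inside the margin.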